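We begin with nothing on the board but the two drawings. The forecaster thought of a three-atom dipole adding across a carbon-carbon double bond to close a five-membered ring. Before we retell the rest, we fix the names on the board: partner A is `[CH:1]#[N+:2][CH2-:9]`, which bears C1, N2 and C9, and partner B is `C/[CH:7]=[CH:4]/SC`, which bears C4 and C7. The whole step, with its labels, is `[CH:1]#[N+:2][CH2-:9].CS/[CH:4]=[CH:7]/C>>CS[C@H:4]1[CH2:9][N:2]=[CH:1][C@@H:7]1C`.

What can we read off the drawing ourselves? C1 sits at one end of partner A, N2 in the middle, and C9 is the methylene end with the formal negative charge. In partner B, C4 bears the methylthio group and C7 bears the methyl group. C1-C7 forms and C9-C4 forms, so a ring closes, and the product is `CS[C@H]1CN=C[C@@H]1C`.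

Now the reasoning toward the barrier. The forecaster reasoned that dipoles of this kind are nucleophilic and should react fastest with electron-poor alkenes. It thought that the sulfur group donates into the double bond, so that the electronic match would be poorer than in the ideal case. The forecaster argued that the dipole should nonetheless be very reactive and that the ring closure should release a great deal of energy, so that the barrier above the complex would come out moderate.

Next the two lengths. The forecaster pictured C1 as carbene-like and electrophilic, and it thought that donation from the sulfur lone pair would put the bigger lobe of the alkene's highest occupied orbital on C7. It expected C1-C7 to be the leading bond and the closer contact at the transition state. The forecaster thought that C9-C4 would trail and should still be long there, since it assumed that the thioether would stabilise the charge arriving at C4. It judged that the methyl group on C7 would not change this ordering.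

Last, the place of the transition state on the path. The forecaster reasoned that a strongly energy-releasing step with one bond hardly started should have an early transition state.

So much for the drawing; we turn to the optimised saddle point, geometry to begin with. On the side of the methyl-bearing carbon the structure has a C1-C7 distance of 2.34 Å at the transition state. For that contact, the forecast of 2.20 Å for C1-C7 came out 0.14 Å too short, which counts as a hit. On the side of the sulfur-bearing carbon we find a C9-C4 distance of 2.52 Å. The forecast of 2.65 Å for C9-C4 came out 0.13 Å too long, which counts as a hit. For scale, the ring at the end of the path shows a C1-C7 distance of 1.52 Å at the product end of the path and a C9-C4 distance of 1.55 Å.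

How much bonding do these distances carry? One convention goes on the board here: charges are IAO charges and bond orders are Wiberg bond orders in the IAO basis, at B3LYP-D3(BJ)/def2-SVP. With that settled, the bond order of C1-C7 at the transition state, 0.27, and that of C9-C4, 0.23, are about the same. The double bond of partner B shows a C7-C4 bond order of 1.64 at the transition state, and inside partner A we read an N2-C9 bond order of 1.47. Over the pair of new bonds, the two forming bonds have made 25% of their change in bond order on average. On where the saddle point lies along the path, the blind forecast that the transition state would be early holds: this is an early transition state.

Now the energies, and again a convention comes ahead of them: what follows is electronic energy at ωB97M-V/def2-TZVP on geometries from B3LYP-D3(BJ)/def2-SVP in the gas phase wherever nothing else is named, with each barrier counted from the complex of the two partners. Between the two ends the calculation finds a -70.5 kcal/mol reaction energy in electronic energy between the minima at the two ends of the path at ωB97M-V/def2-TZVP//B3LYP-D3(BJ)/def2-SVP in the gas phase. What does it cost to bring the partners into their saddle-point shapes, and what do they get back? In that bookkeeping, the 10.6 kcal/mol of electronic energy to distort partner A, the 7.1 kcal/mol of electronic energy to distort partner B and the electronic interaction energy of -12.7 kcal/mol between them add up to the barrier of 5.0 kcal/mol in electronic energy above the separated molecules at B3LYP-D3(BJ)/def2-SVP in the gas phase. We can also ask how the surroundings act on that same quantity: going from the gas phase to a conductor-like polarizable continuum model of toluene at B3LYP-D3(BJ)/def2-SVP, in electronic energy, raises the barrier, counted from the separated molecules, by 1.2 kcal/mol, and going from the gas phase to the SMD (solvation model based on density) continuum model of acetonitrile at B3LYP-D3(BJ)/def2-SVP, in electronic energy, raises the barrier, counted from the separated molecules, by 2.1 kcal/mol.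

That leaves the climb out of the complex, which is what the forecast spoke of. Computed on the same geometries, it comes out as an 11.4 kcal/mol barrier in electronic energy above the complex of the two partners at ωB97M-V/def2-TZVP//B3LYP-D3(BJ)/def2-SVP in the gas phase. Set against this number, the blind forecast of 13.0 kcal/mol for the barrier in electronic energy above the complex of the two partners at ωB97M-V/def2-TZVP//B3LYP-D3(BJ)/def2-SVP in the gas phase came out 1.6 kcal/mol too high, which counts as a hit.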